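`Clc1ccccc1[B:7](c1ccccc1Cl)[CH2:5][C:6]#[N:3]`

A: Start with what sits on boron. B7 carries two aryl rings, each with a chlorine on the ring carbon next to the one bonded to boron, and its third bond goes to the methylene carbon C5. C5 is bonded to C6 of a cyano group, and the nitrogen of that group is N3.

B: Draw the whole step for me, both sides.

A: Here it is: `Clc1ccccc1[B:7](c1ccccc1Cl)[CH2:5][C:6]#[N:3]>>Clc1ccccc1[B:7](c1ccccc1Cl)[N:3]=[C:6]=[CH2:5]`.

B: What does the right-hand side show?

A: The step drawn here, read from left to right, is a 1,3 shift of boron from carbon to nitrogen in alpha-boryl nitriles. As drawn, B7 sits on N3 on the right, and C5 is a terminal methylene carbon. C5-C6 and C6-N3 are both drawn double there, and the two aryl rings stay on boron.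

B: So which bonds are made and broken?

A: B7-N3 forms and B7-C5 breaks.

B: What did the blind forecast make of these structures?

A: The forecaster reasoned that B7 would act as a strong Lewis acid with an empty orbital. It reasoned that the electrons of the breaking bond would flow into the cyano group as N3 gave its lone pair to boron. The forecaster expected the barrier to come from disrupting both the B7-C5 bond and the triple bond. It expected B7-N3 to develop first, with B7-C5 stretching later. The forecaster reasoned that the transition state should be central, since reactant and product should be comparable in stability. It expected one continuous stage through a single transition state.

B: Then let us walk the path. How are the energies counted?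

A: Unless something else is named, barriers are counted from the minimum at the reactant end of the path and given in electronic energy, in the gas phase, at B3LYP-D3(BJ)/def2-SVP.

B: And the bond orders?

A: The bond orders are of Wiberg's kind, in the IAO basis.

B: How far apart are B7 and N3 near the start, and how long is B7-C5 there?

A: 1% into the stretch of the path in which the bonds change, the electronic energy at B3LYP-D3(BJ)/def2-SVP in the gas phase stands at 9.2 kcal/mol above the minimum at the reactant end of the path; B7-N3 is 2.68 Å long (bond order 0.09), B7-C5 is 1.61 Å long (0.89).

B: Where does the transition state lie?

A: The transition state lies at 46% of the stretch of the path in which the bonds change. The blind forecast that the transition state would be central holds: early or late is judged here by the bond orders: on average the two forming and breaking bonds have come 54% of their way at the transition state (early under 40%, late over 60%), which makes it central; the place on the way, in per cent of the stretch, is a second measure.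

B: How high is it?

A: The calculation gives a barrier of 26.3 kcal/mol above the minimum at the reactant end of the path, in electronic energy at ωB97M-V/def2-TZVP//B3LYP-D3(BJ)/def2-SVP in the gas phase. Beside it stands a barrier of 27.7 kcal/mol above the minimum at the reactant end of the path, in electronic energy at B3LYP-D3(BJ)/def2-SVP in the gas phase. The blind forecast of 32.0 kcal/mol for the barrier in electronic energy above the minimum at the reactant end of the path at B3LYP-D3(BJ)/def2-SVP in the gas phase came out 4.3 kcal/mol too high.

B: Do B7-N3 and B7-C5 change together or one after the other?

A: B7-N3 is half changed at 48% of the stretch of the path in which the bonds change, and B7-C5 is half changed at 42% of that stretch. The blind forecast that B7-N3 would change before B7-C5 along the path has the numbers leaning against it: they put B7-C5 ahead, though not by enough on every measure for a firm call. As for the shape of the path, the forecast that the path would run in one stage holds: along the path the bonds change in one stage.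

B: Past the transition state, what do B7-N3 and B7-C5 look like?

A: 74% into the stretch of the path in which the bonds change, the electronic energy at B3LYP-D3(BJ)/def2-SVP in the gas phase stands at 20.1 kcal/mol above the minimum at the reactant end of the path; B7-N3 is 1.52 Å long (bond order 0.88), B7-C5 is 2.72 Å long (0.12). At 74% of that stretch the path is not yet at its end: the energy there lies 27.3 kcal/mol above the minimum at the product end of the path. The step comes with a -7.2 kcal/mol reaction energy between the minima at the two ends of the path, in electronic energy at B3LYP-D3(BJ)/def2-SVP in the gas phase.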